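Student: The same furan and the same nitroalkene can join in four ways; what do the four paths share, where do they part, and how high is each barrier?

Tutor: Let us begin with what they share. The starting molecules are `Br[c:4]1[cH:6][cH:3]o[cH:8]1`, a ring of five atoms with bromine on C4, and `C[C:2]([N+](=O)[O-])=[CH2:9]`, whose C2 bears the methyl and the nitro group while C9 is a plain methylene end. In every path the two carbons next to the ring oxygen, C3 and C8, each take up one carbon of the alkene. The reacting atoms form a ring of six atoms at the transition state. In the drawn products C3-C6 and C4-C8 each drop to a single bond, and C6-C4 rises to a double bond. The alkene bond drops to a single bond as well, and the oxygen ends up as a bridge.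

Now the fork. C8 is the neighbour of the carbon that carries bromine; C3 is not. On the two meta paths C3-C9 forms and C8-C2 forms, as in `Br[c:4]1[cH:6][cH:3]o[cH:8]1.C[C:2]([N+](=O)[O-])=[CH2:9]>>C[C@:2]1([N+](=O)[O-])[C@@H:8]2O[C@@H:3]([CH:6]=[C:4]2Br)[CH2:9]1`. On the two para paths C3-C2 forms and C8-C9 forms, as in `Br[c:4]1[cH:6][cH:3]o[cH:8]1.C[C:2]([N+](=O)[O-])=[CH2:9]>>C[C@@:2]1([N+](=O)[O-])[C@@H:3]2O[C@@H:8]([C:4](Br)=[CH:6]2)[CH2:9]1`. Each pairing comes in an endo and an exo shape, which gives four products: `C[C@@]1([N+](=O)[O-])C[C@@H]2C=C(Br)[C@H]1O2` for endo meta, `C[C@]1([N+](=O)[O-])C[C@H]2O[C@@H]1C=C2Br` for exo para, `C[C@]1([N+](=O)[O-])C[C@@H]2C=C(Br)[C@H]1O2` for exo meta and `C[C@@]1([N+](=O)[O-])C[C@H]2O[C@@H]1C=C2Br` for endo para. Three questions are open. Which of the two new bonds has come further in each saddle point? How evenly do the bonds change? How high is each barrier?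

A word on the measures: the charges are IAO charges and the bond orders are of Wiberg's kind, in the IAO basis, at B3LYP-D3(BJ)/def2-SVP. Take endo meta to start with: at the transition state of the endo meta path, C8-C2 is less advanced than C3-C9, and the two forming bonds have made 42% of their change in bond order on average at the transition state of the endo meta path. For exo para, C8-C9 is further along than C3-C2 at the transition state of the exo para path, and the two forming bonds have made 42% of their change in bond order on average at the transition state of the exo para path. For exo meta, at the transition state of the exo meta path, C8-C2 is less advanced than C3-C9, and the two forming bonds have made 43% of their change in bond order on average at the transition state of the exo meta path. For endo para, at the transition state of the endo para path, C3-C2 is less advanced than C8-C9, and the two forming bonds have made 41% of their change in bond order on average at the transition state of the endo para path. As to where the saddle points lie along the way, the transition state is central in all four paths.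

What charge does the methylene carbon carry there? The computed values are -0.26 e on C9 at the transition state of the endo meta path, -0.27 e on C9 at the transition state of the exo para path and -0.26 e on C9 at the transition state of the endo para path. Its substituted neighbour has 0.01 e on C2.

How evenly the bonds change is told by one index, in rising order of the synchronicity at the transition state: the endo para path, 0.63, and the endo meta path, 0.66, and the exo para path, 0.66, about the same; the exo meta path, 0.73.

Now the energies, and their convention: the level is ωB97M-V/def2-TZVP//B3LYP-D3(BJ)/def2-SVP in the gas phase and the energies are given in electronic energy, unless something else is named; a barrier is counted from the separated molecules. The calculation finds a barrier on the endo meta path of 18.0 kcal/mol in electronic energy above the separated molecules at ωB97M-V/def2-TZVP//B3LYP-D3(BJ)/def2-SVP in the gas phase. Beside it stands a barrier on the exo para path of 17.8 kcal/mol in electronic energy above the separated molecules at ωB97M-V/def2-TZVP//B3LYP-D3(BJ)/def2-SVP in the gas phase. Set side by side, the barrier in electronic energy above the separated molecules at ωB97M-V/def2-TZVP//B3LYP-D3(BJ)/def2-SVP in the gas phase on the exo para path, 17.8 kcal/mol, and that on the endo meta path, 18.0 kcal/mol, are about the same. The third path has a barrier on the exo meta path of 19.0 kcal/mol in electronic energy above the separated molecules at ωB97M-V/def2-TZVP//B3LYP-D3(BJ)/def2-SVP in the gas phase. The fourth comes to a barrier on the endo para path of 16.6 kcal/mol in electronic energy above the separated molecules at ωB97M-V/def2-TZVP//B3LYP-D3(BJ)/def2-SVP in the gas phase. Over the four, the lowest barrier in electronic energy above the separated molecules at ωB97M-V/def2-TZVP//B3LYP-D3(BJ)/def2-SVP in the gas phase in the series is 16.6 kcal/mol, on the endo para path, and the spread is a range of 2.4 kcal/mol between the lowest and the highest value of the barrier in electronic energy above the separated molecules at ωB97M-V/def2-TZVP//B3LYP-D3(BJ)/def2-SVP in the gas phase in the series.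

What does each product give back? Endo meta shows a reaction energy of -17.1 kcal/mol in electronic energy between the separate, relaxed molecules of the two sides at ωB97M-V/def2-TZVP//B3LYP-D3(BJ)/def2-SVP in the gas phase on the endo meta path. Endo para shows a reaction energy of -18.7 kcal/mol in electronic energy between the separate, relaxed molecules of the two sides at ωB97M-V/def2-TZVP//B3LYP-D3(BJ)/def2-SVP in the gas phase on the endo para path.

Then the verdict: the endo para path is favoured over the exo para path, of the paths computed. As for the gap between these two, going from the exo para path to the endo para path lowers the barrier in electronic energy above the separated molecules at ωB97M-V/def2-TZVP//B3LYP-D3(BJ)/def2-SVP in the gas phase by 1.2 kcal/mol, from 17.8 kcal/mol to 16.6 kcal/mol.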